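Notes to self, so I can rebuild this one later. The reactant `[CH2:7]=[C:1]([CH2:5][Se@@:8](C)=[O:9])OC(C)=O` has an acetoxy group on C1, and C1 is double-bonded to the terminal methylene C7. The other carbon on C1 is the methylene C5, which carries Se8, and Se8 bears a methyl group and the oxygen O9. The step as drawn: `CC(=O)O[C:1](=[CH2:7])[CH2:5][Se@@:8](C)=[O:9]>>CC(=O)O[C:1]([CH2:7][O:9][Se:8]C)=[CH2:5]`. So C7-O9 forms and C5-Se8 breaks. C1-C5 rises to a double bond, C7-C1 drops to a single bond, and Se8-O9 drops to a single bond. The reacting atoms C7, C1, C5, Se8 and O9 form a ring of five atoms at the transition state. As drawn, from left to right, this step is a [2,3]-sigmatropic rearrangement of an allylic sulfoxide or selenoxide (the Mislow-Evans type).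

The forecaster reasoned that a highly polarized selenoxide would have a nucleophilic oxygen. That oxygen should attack readily, and the carbon-selenium bond should break easily. The barrier should reflect that ease. The forecaster thought a carbon-oxygen single bond would be considerably stronger than a carbon-selenium bond. The step should then run clearly downhill.

How high is the climb? The level is ωB97M-V/def2-TZVP//B3LYP-D3(BJ)/def2-SVP in the gas phase and the energies are given in electronic energy, unless something else is named; a barrier is counted from the reactant at its lowest located minimum. The calculation arrives at a barrier in electronic energy above the reactant at its lowest located minimum at ωB97M-V/def2-TZVP//B3LYP-D3(BJ)/def2-SVP in the gas phase that comes to 20.4 kcal/mol. The blind forecast of 11.0 kcal/mol for the barrier in electronic energy above the reactant at its lowest located minimum at ωB97M-V/def2-TZVP//B3LYP-D3(BJ)/def2-SVP in the gas phase lies 9.4 kcal/mol under the calculated value.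

Now the same saddle point through the other kinds of energy. Zero-point motion is the first correction, and it yields a barrier in electronic energy with zero-point energy above the reactant at its lowest located minimum at ωB97M-V/def2-TZVP//B3LYP-D3(BJ)/def2-SVP in the gas phase that comes to 19.6 kcal/mol. Enthalpy comes next, with a barrier in enthalpy above the reactant at its lowest located minimum at ωB97M-V/def2-TZVP//B3LYP-D3(BJ)/def2-SVP in the gas phase that comes to 19.3 kcal/mol. The harmonic treatment brings a barrier in free energy (harmonic, 1 atm) above the reactant at its lowest located minimum at ωB97M-V/def2-TZVP//B3LYP-D3(BJ)/def2-SVP in the gas phase that comes to 19.6 kcal/mol. Handling the low modes the Grimme way brings a barrier in free energy (low modes after Grimme, 1 atm) above the reactant at its lowest located minimum at ωB97M-V/def2-TZVP//B3LYP-D3(BJ)/def2-SVP in the gas phase that comes to 19.9 kcal/mol.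

The standard state of a free energy for dissolved species is a fixed reference concentration, the molar one, and the atmosphere-based count uses a fixed reference pressure instead. On the molar footing the harmonic route has a barrier in free energy (harmonic, 1 M) above the reactant at its lowest located minimum at ωB97M-V/def2-TZVP//B3LYP-D3(BJ)/def2-SVP in the gas phase that comes to 19.6 kcal/mol. The Grimme route on that footing has a barrier in free energy (low modes after Grimme, 1 M) above the reactant at its lowest located minimum at ωB97M-V/def2-TZVP//B3LYP-D3(BJ)/def2-SVP in the gas phase that comes to 19.9 kcal/mol.

Where does the count start? The minimum at the reactant end of the path is a starting point of its own. Counted from there, the step has a barrier in electronic energy above the minimum at the reactant end of the path at ωB97M-V/def2-TZVP//B3LYP-D3(BJ)/def2-SVP in the gas phase that comes to 19.3 kcal/mol.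

Last, where the step leads. The step has a reaction energy of -13.8 kcal/mol in electronic energy between the minima at the two ends of the path at ωB97M-V/def2-TZVP//B3LYP-D3(BJ)/def2-SVP in the gas phase. The same path shows a reaction energy of -18.6 kcal/mol in electronic energy between the minima at the two ends of the path at B3LYP-D3(BJ)/def2-SVP in the gas phase. The calculation reports a reaction energy of -12.8 kcal/mol in electronic energy between the separate, relaxed molecules of the two sides at ωB97M-V/def2-TZVP//B3LYP-D3(BJ)/def2-SVP in the gas phase. The blind forecast of -15.0 kcal/mol for the reaction energy in electronic energy between the separate, relaxed molecules of the two sides at ωB97M-V/def2-TZVP//B3LYP-D3(BJ)/def2-SVP in the gas phase lies 2.2 kcal/mol under the calculated value.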